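Let us begin with what stands on the board, the left-hand structure `C[C:10]([CH3:1])=[CH:2][C-:5](C)[N+:8]#[C:3]c1ccccc1F`. C10 carries two methyl groups, one of them C1, and a double bond to C2. H1 is one of the three hydrogens on C1. C2 has a single hydrogen and leads to C5, which holds a methyl group and the formal negative charge. Its neighbour N8 holds the formal positive charge, and C3, joined to N8 by a triple bond, holds an ortho-fluorophenyl ring and no hydrogen at all. On the right-hand side we write `C[C:10](=[CH2:1])/[CH:2]=[C:5](C)\[N:8]=[CH:3]\c1ccccc1F`. Comparing the two drawings, we see that the former H1 now sits on C3. The step drawn here, read from left to right, is a [1,6] shift of hydrogen from a methyl group, cis to the dipole on the far carbon of the vinyl group, to the nitrile carbon of a C-vinyl nitrile ylide, giving a 2-azatriene. The H1-C1 bond breaks and the H1-C3 bond forms. C1-C10 rises to a double bond, C2-C5 rises to a double bond, C10-C2 drops to a single bond, and N8-C3 drops to a double bond.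

That leaves us with some open questions. How high is the saddle point for this shift? From which minimum do we count it? What becomes of the number when we keep the geometries and change the method, and what becomes of it in a continuum solvent? And where does the step end up?

We fix our terms now: unless the sentence names something else, read every energy as electronic energy at ωB97M-V/def2-TZVP on geometries from B3LYP-D3(BJ)/def2-SVP in the gas phase and every barrier as measured from the reactant at its lowest located minimum. The calculation assigns this hydrogen shift a 14.5 kcal/mol barrier at ωB97M-V/def2-TZVP//B3LYP-D3(BJ)/def2-SVP in the gas phase, in electronic energy, above the reactant at its lowest located minimum.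

Now the zero of the count. The path has a starting point of its own on the reactant side, and the same saddle point also carries a 12.7 kcal/mol barrier at ωB97M-V/def2-TZVP//B3LYP-D3(BJ)/def2-SVP in the gas phase, in electronic energy, above the minimum at the reactant end of the path.

Next, we hold the structures still and change the method. One set of structures, the saddle point and the minima on both sides as optimised at B3LYP-D3(BJ)/def2-SVP, gives a barrier in electronic energy above the reactant at its lowest located minimum in the gas phase of 11.0 kcal/mol at B3LYP-D3(BJ)/def2-SVP, 12.3 kcal/mol at ωB97X-D/def2-SVP, 13.4 kcal/mol at ωB97X-D/def2-TZVP and 14.5 kcal/mol at ωB97M-V/def2-TZVP. We can take that comparison one method at a time. For the first, set against B3LYP-D3(BJ)/def2-SVP, ωB97X-D/def2-SVP//B3LYP-D3(BJ)/def2-SVP raises the barrier, counted from the reactant at its lowest located minimum, by 1.3 kcal/mol; both barriers are in electronic energy in the gas phase. For the second, set against B3LYP-D3(BJ)/def2-SVP, ωB97X-D/def2-TZVP//B3LYP-D3(BJ)/def2-SVP raises the barrier, counted from the reactant at its lowest located minimum, by 2.4 kcal/mol; both barriers are in electronic energy in the gas phase.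

Last, we surround the molecule with a continuum, using two solvents and two models of each. For the first solvent, the barrier, counted from the reactant at its lowest located minimum, rises by 1.1 kcal/mol on the way from the gas phase into a conductor-like polarizable continuum model of acetonitrile, at B3LYP-D3(BJ)/def2-SVP, in electronic energy. With its other model, the barrier, counted from the reactant at its lowest located minimum, rises by 1.8 kcal/mol on the way from the gas phase into the SMD (solvation model based on density) continuum model of acetonitrile, at B3LYP-D3(BJ)/def2-SVP, in electronic energy. For the second solvent, the barrier, counted from the reactant at its lowest located minimum, moves by 0.6 kcal/mol on the way from the gas phase into a conductor-like polarizable continuum model of toluene, at B3LYP-D3(BJ)/def2-SVP, in electronic energy: the two values count as about the same. With its other model, the barrier, counted from the reactant at its lowest located minimum, rises by 1.2 kcal/mol on the way from the gas phase into the SMD (solvation model based on density) continuum model of toluene, at B3LYP-D3(BJ)/def2-SVP, in electronic energy.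

That brings us to where the step leads. The shift has a -20.8 kcal/mol reaction energy at B3LYP-D3(BJ)/def2-SVP in the gas phase, in electronic energy, between the minima at the two ends of the path. It also has a -26.1 kcal/mol reaction energy at ωB97M-V/def2-TZVP//B3LYP-D3(BJ)/def2-SVP in the gas phase, in electronic energy, between the minima at the two ends of the path.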